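The bonds to be made in `CCC[C:1]#[N+:6][S-:9].c1ccc([C:7]#[CH:2])nc1>>CCC[c:1]1[n:6][s:9][cH:2][c:7]1-c1ccccn1` are C1-C7 and S9-C2, and no bond is to be broken outright. As drawn, from left to right, this step is a 1,3-dipolar cycloaddition of a nitrile sulfide to an alkyne. The nitrile sulfide `CCC[C:1]#[N+:6][S-:9]` has three reacting atoms in a chain: C1, N6 and S9. C1 bears a propyl group and is triple-bonded to N6, N6 carries a formal positive charge, and the terminal S9 carries a formal negative charge. The alkyne `[CH:2]#[C:7]c1ccccn1` holds its triple bond between C7 and C2. The terminal carbon C2 bears one hydrogen, whereas the inner carbon C7 is attached to a pyridine ring, at the ring carbon adjacent to the ring nitrogen. This six-membered ring keeps all its bonds as drawn, and so does the propyl group. The two ends of the nitrile sulfide, C1 and S9, take up the two alkyne carbons. C1 joins C7, so the carbon with the propyl group becomes bonded to the carbon with the pyridine ring, and S9 joins C2, the carbon with the hydrogen. In the Kekulé drawing of the product, C1-N6 drops to a double bond, and C7-C2 drops to a double bond as well. The nitrogen-sulfur bond stays in place, and both formal charges are gone. The new ring is a five-membered isothiazole built from C1, N6, S9, C2 and C7, in which C1 bears the propyl group, C7 the pyridine ring and C2 its hydrogen, while N6 and S9 bear no substituent. Barriers from the separated molecules, in electronic energy, in the gas phase, on geometries optimised at B3LYP-D3(BJ)/def2-SVP. This step's barrier reads 3.0 kcal/mol at B3LYP-D3(BJ)/def2-SVP and 5.8 kcal/mol at B3LYP-D3(BJ)/def2-TZVP, a move by +2.8 kcal/mol. In its class, 298 steps computed alike, the same change comes to +2.4 kcal/mol in the median and to between +1.8 kcal/mol and +3.4 kcal/mol in eight of ten: this step lies inside that span. In eight of ten or more of these steps the class's median, added to the barrier at B3LYP-D3(BJ)/def2-SVP, gave the barrier at B3LYP-D3(BJ)/def2-TZVP to within 1.0 kcal/mol: on a next step of the class computed alike allow for that much. For this step too the sum came within the allowance: 5.4 kcal/mol, 0.4 kcal/mol from its barrier at B3LYP-D3(BJ)/def2-TZVP.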